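How high is the barrier of the step `CC(C)Cc1cc[n:6]cc1.[CH2:3]1[O:5][O:1]1>>CC(C)Cc1cc[n+:6]([O-:5])cc1.[CH2:3]=[O:1]`, and how does that number depend on the kind of energy and on the starting point of the count?

N6-O5 forms, O5-O1 breaks and O5-C3 breaks. O5 thus moves from the three-membered ring of the right-hand partner onto the ring nitrogen N6 of the six-membered ring, and O1-C3 rises to a double bond. The product carries a formal plus charge on N6 and a formal minus charge on O5. The alkyl side chain stays as drawn on both sides. The step drawn here, read from left to right, is an oxidation of a pyridine at nitrogen to its N-oxide by a dioxirane.

Three questions stay open. How high does the saddle point stand? What becomes of that height when one kind of energy replaces another? From which zero is it counted?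

What follows is electronic energy at ωB97M-V/def2-TZVP on geometries from B3LYP-D3(BJ)/def2-SVP in the gas phase, with each barrier counted from the separated molecules, wherever nothing else is named. On that footing the step faces a 19.6 kcal/mol barrier in electronic energy above the separated molecules at ωB97M-V/def2-TZVP//B3LYP-D3(BJ)/def2-SVP in the gas phase.

Zero-point energy is the vibrational energy that a molecule keeps even in its lowest vibrational state. With that term in the count, the step faces a 19.6 kcal/mol barrier in electronic energy with zero-point energy above the separated molecules at ωB97M-V/def2-TZVP//B3LYP-D3(BJ)/def2-SVP in the gas phase. Enthalpy comes next, and the calculation places the step at a 19.6 kcal/mol barrier in enthalpy above the separated molecules at ωB97M-V/def2-TZVP//B3LYP-D3(BJ)/def2-SVP in the gas phase. Free energy is the following kind, with a 29.9 kcal/mol barrier in free energy (harmonic, 1 atm) above the separated molecules at ωB97M-V/def2-TZVP//B3LYP-D3(BJ)/def2-SVP in the gas phase. A new treatment of the low modes then gives a 31.0 kcal/mol barrier in free energy (low modes after Grimme, 1 atm) above the separated molecules at ωB97M-V/def2-TZVP//B3LYP-D3(BJ)/def2-SVP in the gas phase. The standard state is the remaining term to vary. Under the harmonic treatment the step has a 28.0 kcal/mol barrier in free energy (harmonic, 1 M) above the separated molecules at ωB97M-V/def2-TZVP//B3LYP-D3(BJ)/def2-SVP in the gas phase. Under the treatment of low modes it has a 29.1 kcal/mol barrier in free energy (low modes after Grimme, 1 M) above the separated molecules at ωB97M-V/def2-TZVP//B3LYP-D3(BJ)/def2-SVP in the gas phase.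

Every number so far starts from the separated molecules. The two partners also form a complex at the reactant end of the path, and that minimum is a zero of its own. Counted from it, the step has a 24.3 kcal/mol barrier in electronic energy above the complex of the two partners at ωB97M-V/def2-TZVP//B3LYP-D3(BJ)/def2-SVP in the gas phase. The same complex, taken as the zero for free energy, gives a 25.3 kcal/mol barrier in free energy (harmonic, 1 M) above the complex of the two partners at ωB97M-V/def2-TZVP//B3LYP-D3(BJ)/def2-SVP in the gas phase. How far apart do the two zeros lie? Counted from the complex of the two partners the barrier in electronic energy at B3LYP-D3(BJ)/def2-SVP in the gas phase is 6.6 kcal/mol higher than counted from the separated molecules. One caution: in a basis of this size each partner borrows the other's basis functions once the two are close, which lowers the complex and the transition state by a few kcal/mol against the separated molecules (basis-set superposition).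

What remains is where the step leads. The step has a reaction energy of -30.1 kcal/mol in electronic energy between the minima at the two ends of the path at ωB97M-V/def2-TZVP//B3LYP-D3(BJ)/def2-SVP in the gas phase. The same path has a reaction energy of -37.1 kcal/mol in electronic energy between the minima at the two ends of the path at B3LYP-D3(BJ)/def2-SVP in the gas phase.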